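A: In `O=[c:7]1[o:2][n:1][c:3](-[c:9]2ccc(-c3cccnc3)s2)[o:4]1>>O=[C:7]=[O:2].c1cncc(-c2cc[c:9]([N:1]=[C:3]=[O:4])s2)c1` one bond has to form, C9-N1, and three have to break: C9-C3, N1-O2 and C7-O4.

B: C9 is a carbon of the thiophene ring. Does it move from C3 to N1?

A: As drawn, yes. The ring of five atons opens, and C7 leaves with O2 and the oxygen drawn double to C7.

B: What do the fragments look like?

A: One is `O=[C:7]=[O:2]`, where O2-C7 rises to a double bond. The other is `[O:4]=[C:3]=[N:1][c:9]1ccc(-c2cccnc2)s1`, where N1, C3 and O4 form a chain on C9 and C3-O4 gains double-bond character. The pyridine ring is drawn alike on both sides.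

A: As drawn, from left to right, this step is a loss of carbon dioxide from a dioxazolone to an isocyanate (the Lossen type).

B: Which structures do the energies rest on?

A: The saddle point and the minima on both sides were optimised at B3LYP-D3(BJ)/def2-SVP. Every other level is a single point on those geometries.

B: Two things are open, then. How high is the saddle point above `O=c1onc(-c2ccc(-c3cccnc3)s2)o1`, and how far does that number differ from level to level?

A: Unless something else is named, barriers are counted from the reactant at its lowest located minimum and given in electronic energy, in the gas phase, at B3LYP-D3(BJ)/def2-SVP. The calculation gives a barrier of 40.5 kcal/mol in electronic energy above the reactant at its lowest located minimum at B3LYP-D3(BJ)/def2-SVP in the gas phase.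

B: And the single points?

A: The first one comes to a barrier of 39.8 kcal/mol in electronic energy above the reactant at its lowest located minimum at B3LYP/6-31G(d)//B3LYP-D3(BJ)/def2-SVP in the gas phase. The second one brings a barrier of 51.4 kcal/mol in electronic energy above the reactant at its lowest located minimum at M06-2X/6-31G(d)//B3LYP-D3(BJ)/def2-SVP in the gas phase. The third one stands at a barrier of 47.9 kcal/mol in electronic energy above the reactant at its lowest located minimum at PBE0-D3(BJ)/def2-SVP//B3LYP-D3(BJ)/def2-SVP in the gas phase.

B: What do these levels say about the two ends of the step?

A: The optimised structures give a reaction energy of -39.4 kcal/mol in electronic energy between the separate, relaxed molecules of the two sides at B3LYP-D3(BJ)/def2-SVP in the gas phase. The first single point has a reaction energy of -37.4 kcal/mol in electronic energy between the separate, relaxed molecules of the two sides at B3LYP/6-31G(d)//B3LYP-D3(BJ)/def2-SVP in the gas phase. The second one has a reaction energy of -30.6 kcal/mol in electronic energy between the separate, relaxed molecules of the two sides at M06-2X/6-31G(d)//B3LYP-D3(BJ)/def2-SVP in the gas phase. The third one has a reaction energy of -34.2 kcal/mol in electronic energy between the separate, relaxed molecules of the two sides at PBE0-D3(BJ)/def2-SVP//B3LYP-D3(BJ)/def2-SVP in the gas phase.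

B: Back to the saddle point. Taking each single point in turn, how far does its barrier lie from the value on the level of the geometry?

A: Going from B3LYP-D3(BJ)/def2-SVP to B3LYP/6-31G(d)//B3LYP-D3(BJ)/def2-SVP, in electronic energy in the gas phase, moves the barrier, counted from the reactant at its lowest located minimum, by 0.7 kcal/mol: the two values count as about the same.

B: And the second?

A: Going from B3LYP-D3(BJ)/def2-SVP to M06-2X/6-31G(d)//B3LYP-D3(BJ)/def2-SVP, in electronic energy in the gas phase, raises the barrier, counted from the reactant at its lowest located minimum, by 10.9 kcal/mol.

B: The third?

A: Going from B3LYP-D3(BJ)/def2-SVP to PBE0-D3(BJ)/def2-SVP//B3LYP-D3(BJ)/def2-SVP, in electronic energy in the gas phase, raises the barrier, counted from the reactant at its lowest located minimum, by 7.4 kcal/mol. Outside that comparison, ωB97M-V/def2-TZVP, which benchmarks usually find more accurate, gives this step a barrier of 44.1 kcal/mol and a reaction energy of -35.7 kcal/mol on the same geometries.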